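On seeing `FC(F)[C:1]#[N+:6][S-:5].O=C/[CH:8]=[CH:2]/c1ccco1>>O=C[C@@H:8]1[S:5][N:6]=[C:1](C(F)F)[C@H:2]1c1ccco1`, the forecaster thought of a linear dipole closing a five-membered ring across a carbon-carbon double bond. As drawn, from left to right, this step is a 1,3-dipolar cycloaddition of a nitrile sulfide to an alkene. Partner A is `FC(F)[C:1]#[N+:6][S-:5]`, which bears C1, S5 and N6, and partner B is `O=C/[CH:8]=[CH:2]/c1ccco1`, which bears C2 and C8. What can be read from the drawing comes before anything else. C1 carries the difluoromethyl group, C2 the furyl ring and C8 the aldehyde group. C1-C2 and S5-C8 form, C1-N6 drops from a triple to a double bond, and C2-C8 drops to a single bond.

What would somebody with only these structures look for? The forecaster reasoned that the difluoromethyl group would make C1 electrophilic and that C1 would pair with the furyl-bearing C2. It judged the sulfur end large and soft, and it expected S5-C8 to be the longer of the two contacts at the transition state. The forecaster concluded that both new bonds would still be long and that the ring would still be open, and it expected an early transition state. The forecaster reasoned that partner A was a reactive dipole and partner B an activated acceptor, and it expected these traits to keep the barrier from the complex down. It expected the furyl group at C2 and the dipole's lost linearity to add somewhat to that barrier.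

Those are expectations, and each needs its own test. Is there a saddle point to test them on? The optimised structure has a single imaginary frequency of 324i cm-1. How long is the carbon-carbon contact there? The calculation has C1-C2 measuring 2.16 Å at the transition state. The forecast of 2.25 Å for C1-C2 is 0.09 Å longer than the calculated value and counts as a hit. And the contact to sulfur? The same structure has S5-C8 measuring 2.76 Å. The forecast of 2.65 Å for S5-C8 is 0.11 Å shorter than the calculated value and counts as a hit.

A length needs its end point, so where do the two bonds finish? The path ends with C1-C2 measuring 1.53 Å at the product end of the path and S5-C8 measuring 1.87 Å. Lengths alone leave open how much bonding exists at the saddle point, and that question needs a measure: charges are IAO charges and bond orders are Wiberg bond orders in the IAO basis, at B3LYP-D3(BJ)/def2-SVP. The forming bonds carry a C1-C2 bond order of 0.32 at the transition state and an S5-C8 bond order of 0.23. The two bonds that the partners bring carry a C1-N6 bond order of 2.15 and a C2-C8 bond order of 1.46. Set against their end points, the forming bonds give a progress figure: C1-C2 has made 33% of its change in bond order, and S5-C8 has made 23% of its change in bond order. Is one figure for both possible? On average the two forming bonds stand at 28% of their change in bond order. The blind forecast that the transition state would be early holds: the transition state is early. And the path as a whole? Along the path the bonds change in one stage.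

Which way has charge moved by the saddle point? Partner A has given up 0.08 e of charge at the transition state, and partner B has taken up 0.08 e of charge at the transition state.

Energies come next, and they need a convention: unless something else is named, an energy here is an electronic energy at ωB97M-V/def2-TZVP on geometries from B3LYP-D3(BJ)/def2-SVP in the gas phase, and a barrier is counted from the complex of the two partners. What does the change of shape cost each partner? The electronic distortion energy of partner A at B3LYP-D3(BJ)/def2-SVP in the gas phase, 14.6 kcal/mol, is larger than that of partner B, 6.9 kcal/mol. Against that cost stands an electronic interaction energy of -20.9 kcal/mol between the two distorted partners at the transition state at B3LYP-D3(BJ)/def2-SVP in the gas phase. Of the two frontier pairings, the gap from the HOMO of partner B to the LUMO of partner A at B3LYP-D3(BJ)/def2-SVP, 4.9 eV, is larger than the gap from the HOMO of partner A to the LUMO of partner B at B3LYP-D3(BJ)/def2-SVP, 4.3 eV. What lies between the two ends of the step? The calculation has a -46.0 kcal/mol reaction energy in electronic energy between the minima at the two ends of the path at ωB97M-V/def2-TZVP//B3LYP-D3(BJ)/def2-SVP in the gas phase.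

One question remains, and it is the height of the saddle point, which can be asked of several functionals. With the saddle point and the minima on both sides kept as optimised at B3LYP-D3(BJ)/def2-SVP, the barrier in electronic energy above the complex of the two partners in the gas phase comes to 8.2 kcal/mol at B3LYP-D3(BJ)/def2-SVP, 8.6 kcal/mol at B3LYP-D3(BJ)/def2-TZVP, 6.6 kcal/mol at PBE0-D3(BJ)/def2-TZVP, 11.3 kcal/mol at ωB97X-D/def2-TZVP and 9.5 kcal/mol at ωB97M-V/def2-TZVP. The blind forecast of 11.0 kcal/mol for the barrier in electronic energy above the complex of the two partners at ωB97M-V/def2-TZVP//B3LYP-D3(BJ)/def2-SVP in the gas phase lies 1.5 kcal/mol over the calculated value and counts as a hit.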